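The reactant `O=C1C[O:8][CH2:5]1` is a four-membered ring that holds one ether oxygen and one ketone carbon. C5 is a ring methylene. On one side it is bonded to the ring oxygen O8, on the other to the carbonyl carbon, and it carries the two hydrogens H5a and H5b. The products as drawn are `[H][H]` and `[O-]C1=[C:5]=[O+:8]C1`. Both hydrogens therefore leave from the same carbon: C5-H5a breaks, C5-H5b breaks, and H5a-H5b forms. The three reacting atoms C5, H5a and H5b make up a three-membered ring at the transition state. In the ring product C5 keeps only its two ring neighbours, O8 is drawn with a positive formal charge, and the former carbonyl oxygen is drawn with a negative one.

What would one expect from these structures alone? The forecaster reasoned that two carbon-hydrogen bonds must be given up while only one bond between the hydrogens is won, so the elimination should be very costly. It reasoned that the lone pair on O8 and the neighbouring carbonyl group could ease the fate of the stripped carbon, but it expected the charge-separated ring to remain a very high-lying species. The step should then run strongly uphill, and the forecaster inferred that the transition state would be late. On the sequence, the forecaster expected the bonds from C5 to hydrogen, C5-H5b in particular, to lengthen first, and it expected the contact between the two hydrogens to become a bond only afterwards. The forecaster pictured the cleavage as essentially done at the saddle point and the closure as coming behind it, so that the path would read as two stages.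

Two conventions are needed for following the path. For the energies, barriers are counted from the minimum at the reactant end of the path; unless something else is named they are given in electronic energy, in the gas phase, at B3LYP-D3(BJ)/def2-SVP. For the bonds, bond orders are Wiberg bond orders in the IAO basis.

Near the reactant end, the things to look at are the two bonds from C5 to hydrogen, side by side, and the distance between H5a and H5b: at 6% of the stretch of the path in which the bonds change the electronic energy at B3LYP-D3(BJ)/def2-SVP in the gas phase is 41.9 kcal/mol above the minimum at the reactant end of the path, with H5a-H5b at 1.51 Å (bond order 0.01), C5-H5a at 1.35 Å (0.78), C5-H5b at 1.11 Å (0.91).

The next question is where the same three contacts stand close to the top of the profile. There, at 49% of that stretch the energy is 89.3 kcal/mol, with H5a-H5b at 0.93 Å (bond order 0.41), C5-H5a at 1.85 Å (0.42), C5-H5b at 1.30 Å (0.54).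

How high is the top itself? The calculation gives a barrier of 89.9 kcal/mol in electronic energy above the minimum at the reactant end of the path at B3LYP-D3(BJ)/def2-SVP in the gas phase. On the same geometries the second functional gives a barrier of 92.7 kcal/mol in electronic energy above the minimum at the reactant end of the path at ωB97M-V/def2-TZVP//B3LYP-D3(BJ)/def2-SVP in the gas phase. As to the height, the blind forecast of 95.0 kcal/mol for the barrier in electronic energy above the minimum at the reactant end of the path at B3LYP-D3(BJ)/def2-SVP in the gas phase came out 5.1 kcal/mol too high.

Where on the path does the saddle point lie? Here the transition state comes at 56% of the stretch of the path in which the bonds change, and the blind forecast that the transition state would be late does not hold: judged by how far the bond changes have come, the transition state is central.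

On the sequence of the bond changes, the forecast that C5-H5b would change before H5a-H5b along the path stays open: the calculation does not settle it. One thing the calculation does state for the saddle point: at the transition state, C5-H5b and H5a-H5b are about equally far along.

As to the shape of the path, the blind forecast that the path would run in two stages does not hold: the path runs in one stage.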